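`Brc1ccc([C:10]([CH:7]=[C:3]=[O:8])=[O:5])cc1.FC(F)(F)[CH:1]=[O:4]>>FC(F)(F)[C@@H:1]1[O:5][C:10](c2ccc(Br)cc2)=[CH:7][C:3](=[O:8])[O:4]1`

`Brc1ccc([C:10]([CH:7]=[C:3]=[O:8])=[O:5])cc1.C[CH:1]=[O:4]>>C[C@@H:1]1[O:5][C:10](c2ccc(Br)cc2)=[CH:7][C:3](=[O:8])[O:4]1`

One class holds both reactions shown: taken from left to right as drawn, either one is a [4+2] cycloaddition of an alpha-oxoketene with a carbonyl compound to a 1,3-dioxin-4-one.

Same in both, left-hand side: one alpha-oxoketene, with a bromophenyl ring on C10, O5 double-bonded to C10, and C10 joined through C7 to the ketene carbon C3, which carries O8. Its partner in each case is an aldehyde, whose carbonyl carbon is C1 and whose carbonyl oxygen is O4. Same in both, right-hand side: one molecule, made from the two left-hand molecules. It contains a six-membered ring. Going round that ring, the atoms are C1, O5, C10, C7, C3 and O4, with O4 bonded back to C1.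

New on the right, for both reactions: O5-C1 forms and C3-O4 forms. Changes in drawn bond type: C1-O4 drops to a single bond, O5-C10 drops to a single bond, C7-C3 drops to a single bond, and C10-C7 rises to a double bond.

Now the one changed group. The trifluoromethyl member carries a trifluoromethyl group on C1, and the methyl member carries a methyl group on C1. On the left-hand side that group is on the aldehyde carbon; on the right-hand side it is on the ring carbon between O4 and O5. Either way it stands directly on an atom whose bonds change.

For both members the reaction energy is taken between the separate, relaxed molecules of the two sides, right-hand side less left-hand side; the same structures, those optimised at B3LYP-D3(BJ)/def2-SVP, are used at both levels; neither the kind of energy nor the medium changes: each number is an electronic reaction energy in the gas phase; a difference of 1.0 kcal/mol or less is too close to call; above that, the lower reaction energy is the more negative or less positive one.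

The trifluoromethyl member has a reaction energy of -36.5 kcal/mol at M06-2X/def2-TZVP, the methyl member one of -35.1 kcal/mol; the two differ by 1.4 kcal/mol, with the trifluoromethyl member the lower.

At ωB97M-V/def2-TZVP the reaction energy of the trifluoromethyl member is -34.1 kcal/mol and that of the methyl member -32.8 kcal/mol; the two differ by 1.3 kcal/mol, with the trifluoromethyl member the lower.

The methyl member's reaction energy less the trifluoromethyl member's equals the energy of an exchange on paper, in which the methyl member's reaction runs forwards and the trifluoromethyl member's backwards.

Putting ωB97M-V/def2-TZVP in place of M06-2X/def2-TZVP shifts the trifluoromethyl member's reaction energy by +2.4 kcal/mol and the methyl member's by +2.3 kcal/mol; that takes the difference from +1.4 kcal/mol to +1.3 kcal/mol: a change of 0.1 kcal/mol.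

In this class, where 828 pairs of 470 reactions are counted, a reaction energy shifts by 1.9 kcal/mol in the median, a difference by 0.3 kcal/mol (sizes only); eight in ten differences change by 0.5 kcal/mol at most; 571 pairs can be ranked at M06-2X/def2-TZVP, and at ωB97M-V/def2-TZVP the ranking is unchanged in 531, reversed in none and lost, as too close, in 40; the pairs counted for the class include this pair.

On a further pair from this class, carry the difference at M06-2X/def2-TZVP over unchanged; eight times out of ten the difference at ωB97M-V/def2-TZVP lies within 0.5 kcal/mol of that; the ranking is kept in 531 of 571 ranked pairs; for a single reaction energy the median shift is 1.9 kcal/mol: at least twice a difference's 0.3 kcal/mol; the 0.5 kcal/mol reflects how the differences scatter, not how accurate either level is.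

The rule, applied to this pair, misses by 0.1 kcal/mol, within the 0.5 kcal/mol allowed; the ranking is the same both times: the trifluoromethyl member lies lower at M06-2X/def2-TZVP and at ωB97M-V/def2-TZVP.

How often such an estimate holds was counted on some computed cases of the class; for further cases it may hold less often.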